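On seeing `C[CH:5]=[N+:3]=[N-:2].C1CC1[C:6]#[CH:1]>>C[C@H:5]1[N:3]=[N:2][CH:1]=[C:6]1C1CC1`, the forecaster reasoned that the nucleophilic diazo carbon C5 should lead the attack on the alkyne. C5-C6 was expected to be the more advanced of the two new bonds at the saddle point, while N2-C1 was expected to lag behind it.

How high should the climb be? The forecaster judged that a reactive diazo dipole meeting an unactivated alkyne should face a barrier above that for activated alkynes. It counted that barrier from the weakly bound complex of the two molecules.

And where on the path should the saddle point lie? The forecaster reasoned that both new bonds would still stand far from their final lengths at that point. It also expected the alkyne to stay nearly linear there. Forming the two new bonds should release much energy, and the forecaster concluded that the transition state would be early.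

What exactly is drawn? As drawn, from left to right, this step is a 1,3-dipolar cycloaddition of a diazo compound to an alkyne. Partner A is `C[CH:5]=[N+:3]=[N-:2]`, which bears N2, N3 and C5, and partner B is `[CH:1]#[C:6]C1CC1`, which bears C1 and C6.

Which bonds have to change? Two bonds form, C5-C6 and N2-C1. The ring drawn in the product holds five atoms: C5, N3, N2, C1 and C6. C5 keeps its methyl group and its hydrogen, and C5-N3 drops to a single bond. C6 keeps the cyclopropyl group, and C1 keeps its hydrogen. In the product, C6-C1 is drawn as a double bond.

How far apart are the reacting atoms at the saddle point? The optimised structure has a single imaginary frequency of 462i cm-1, and it shows C5-C6 at 2.26 Å at the transition state. The forecast of 2.22 Å for C5-C6 proved 0.04 Å too short, which counts as a hit.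

The other forming bond appears as N2-C1 at 2.32 Å. The forecast of 2.52 Å for N2-C1 proved 0.20 Å too long.

Where do the two contacts end up? The path finishes with C5-C6 at 1.50 Å at the product end of the path and N2-C1 at 1.42 Å.

The next question is the position of the saddle point on the path. The bond orders are of Wiberg's kind, in the IAO basis and the charges are IAO charges, at B3LYP-D3(BJ)/def2-SVP. The two new contacts there carry C5-C6 with a bond order of 0.29 at the transition state and N2-C1 with a bond order of 0.26. Among the bonds already present, the same structure has C5-N3 with a bond order of 1.31, C6-C1 with a bond order of 2.55 and N3-N2 with a bond order of 2.28. C5-C6 has made 29% of its change in bond order, and N2-C1 has made 23% of its change in bond order. On average the two forming bonds stand at 26% of their change in bond order, and along the path the bonds change in one stage. The blind forecast that the transition state would be early holds: the saddle point is early.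

Does charge pass between the two molecules on the way up? Partner A has given up 0.10 e of charge at the transition state, and partner B has taken up 0.10 e of charge at the transition state.

What remains is the energy. The level is ωB97M-V/def2-TZVP//B3LYP-D3(BJ)/def2-SVP in the gas phase, the energies are given in electronic energy with zero-point energy and a barrier is counted from the complex of the two partners, unless something else is named.

What does it cost to bend the two molecules into their saddle-point shapes, and what is paid back? The electronic distortion energy of partner A at B3LYP-D3(BJ)/def2-SVP in the gas phase, 16.2 kcal/mol, is larger than that of partner B, 9.8 kcal/mol. The repayment comes as an electronic interaction energy of -13.4 kcal/mol between the two distorted partners at the transition state at B3LYP-D3(BJ)/def2-SVP in the gas phase.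

How much energy does the whole step release? Between the two ends of the path, the calculation arrives at a reaction energy that comes to -50.8 kcal/mol in electronic energy with zero-point energy between the minima at the two ends of the path at ωB97M-V/def2-TZVP//B3LYP-D3(BJ)/def2-SVP in the gas phase.

How high, then, is the climb from the complex? Five levels of theory were applied to the same structures: with the saddle point and the minima on both sides kept as optimised at B3LYP-D3(BJ)/def2-SVP, the barrier in electronic energy with zero-point energy above the complex of the two partners in the gas phase comes to 17.2 kcal/mol at B3LYP-D3(BJ)/def2-SVP, 16.2 kcal/mol at PBE0-D3(BJ)/def2-SVP, 19.8 kcal/mol at ωB97X-D/6-311+G(d,p), 19.6 kcal/mol at ωB97X-D/def2-SVP and 19.1 kcal/mol at ωB97M-V/def2-TZVP. The blind forecast of 15.0 kcal/mol for the barrier in electronic energy with zero-point energy above the complex of the two partners at ωB97M-V/def2-TZVP//B3LYP-D3(BJ)/def2-SVP in the gas phase proved 4.1 kcal/mol too low.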